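`NC(=O)[CH2:6]/[CH:1]=[CH:10]\[CH:4]=[CH:8]/[CH:11]=[CH2:3]>>NC(=O)/[CH:6]=[CH:1]/[CH:10]=[CH:4]\[CH:8]=[CH:11]/[CH3:3]`

`FC(F)(F)O[CH2:6]/[CH:1]=[CH:10]\[CH:4]=[CH:8]/[CH:11]=[CH2:3]>>FC(F)(F)O/[CH:6]=[CH:1]/[CH:10]=[CH:4]\[CH:8]=[CH:11]/[CH3:3]`

One class holds both reactions shown: taken from left to right as drawn, either one is a [1,7]-sigmatropic hydrogen shift.

The carbamoyl member and the trifluoromethoxy member share one open chain of seven carbons, running C6, C1, C10, C4, C8, C11, C3. On the left-hand side of each reaction, C6 is a saturated carbon that carries H6, and C3 is a methylene end. On the right-hand side, the former H6 is bonded to C3, which is now a methyl end, and C6 is a carbon of a double bond. The right-hand side has the H6-C3 bond, which the left-hand side lacks, and H6-C6 is gone. Along the chain, C6-C1, C10-C4 and C8-C11 each rise to a double bond, while C1-C10, C4-C8 and C11-C3 each drop to a single bond. All of this is the same for both reactions. The one group that changes is the one on C6: a carbamoyl group, bonded through its carbonyl carbon, in the carbamoyl member, and a trifluoromethoxy group, bonded through its oxygen, in the trifluoromethoxy member. On both sides of both reactions that group stands directly on C6, an atom whose bonds change, at the other end of the chain from C3.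

For both members the reaction energy is taken between the reactant and the product, each at its lowest located minimum, right-hand side less left-hand side; in the solvent model no structure is relaxed again: reactants and products stand as optimised in the gas phase; a difference of 1.0 kcal/mol or less is too close to call; above that, the lower reaction energy is the more negative or less positive one; only the medium changes; the reaction energies stay electronic and at B3LYP-D3(BJ)/def2-SVP.

The carbamoyl member has a reaction energy of -5.1 kcal/mol in the gas phase, the trifluoromethoxy member one of -4.0 kcal/mol, so that the carbamoyl member lies 1.1 kcal/mol lower.

In a conductor-like polarizable continuum model of toluene, -5.6 kcal/mol is computed as the reaction energy of the carbamoyl member, -3.5 kcal/mol as that of the trifluoromethoxy member: a difference of 2.1 kcal/mol, and the carbamoyl member lies lower.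

On paper, the trifluoromethoxy member's reaction forwards and the carbamoyl member's backwards add up to an exchange, whose energy is the trifluoromethoxy member's reaction energy less the carbamoyl member's.

As the medium changes, the carbamoyl member's reaction energy shifts by -0.5 kcal/mol, the trifluoromethoxy member's by +0.5 kcal/mol; with its sign, the difference is +1.1 kcal/mol before and +2.1 kcal/mol after the change, 1.0 kcal/mol apart.

From 63 reactions of this class 140 pairs were formed and counted: by size, reaction energies shift by 0.1 kcal/mol in the median and differences change by 0.1 kcal/mol; eight in ten differences change by no more than 0.3 kcal/mol; a lower member is named in the gas phase in 90 pairs; in the conductor-like model of toluene that member stays lower in 88, gives way in none, and the call is too close in 2; that count includes this pair.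

In the case of one more pair from this class, take the difference as it stands in the gas phase and use that value in the conductor-like model of toluene: eight pairs out of ten stay within 0.3 kcal/mol; the ranking is kept in 88 of 90 ranked pairs; in this class one reaction energy alone shifts no more than a difference changes: 0.1 kcal/mol against 0.1 kcal/mol in the median; the 0.3 kcal/mol reflects how the differences scatter, not how accurate the continuum model is.

In this pair the difference changes by 1.0 kcal/mol, outside the rule's 0.3 kcal/mol; the ranking is the same both times: the carbamoyl member lies lower in the gas phase and in the conductor-like model of toluene.

How often such an estimate holds was counted on some computed cases of the class; for further cases it may hold less often.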